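The two reactions, cyclobutyl member then difluoromethyl member: `[BH3-:4][NH3+:8].C/[N:9]=[CH:5]/CC1CCC1>>[BH2:4][NH2:8].C[NH:9][CH2:5]CC1CCC1` and `[BH3-:4][NH3+:8].C/[N:9]=[CH:5]/CC(F)F>>[BH2:4][NH2:8].C[NH:9][CH2:5]CC(F)F`. One class holds both reactions shown: taken from left to right as drawn, either one is a transfer of two hydrogens from an amine borane to an imine.

The single change between the two structures is one group: the cyclobutyl member carries a cyclobutyl ring where the difluoromethyl member carries a difluoromethyl group. Each left-hand side has two molecules: the amine borane, with boron B4 bonded to nitrogen N8, and the imine, with carbon C5 and nitrogen N9. In the amine borane, H4 sits on B4 and H8 on N8, and B4 and N8 bear formal charges. Each right-hand side also has two molecules: the neutral boron-nitrogen compound, with B4 and N8 and neither of those two hydrogens, and an amine built from the imine. The bond changes are the same in both members. H8-N9 forms and H4-C5 forms, so the amine has two bonds that the left-hand side does not. H8-N8 breaks and B4-H4 breaks. C5-N9 drops to a single bond. The changed group belongs to the imine on the left-hand side and to the amine on the right-hand side. On both sides it stands on the methylene carbon attached to C5, so it sits on no atom whose bonds change and next to none: one carbon lies between it and C5, and two atoms lie between it and N9.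

A reaction energy is, for both members, the difference between the separate, relaxed molecules of the two sides, left-hand side subtracted from right-hand side; at neither level is a structure relaxed again: reactants and products stand as optimised at B3LYP-D3(BJ)/def2-SVP; the reaction energies compared are electronic ones, for the gas phase; reaction energies are ranked with their signs, the more negative being the lower, and not ranked at 1.0 kcal/mol or less apart. The cyclobutyl member has a reaction energy of -26.8 kcal/mol at B3LYP/def2-SVP, the difluoromethyl member one of -28.5 kcal/mol: a difference of 1.7 kcal/mol, and the difluoromethyl member lies lower. At B3LYP-D3(BJ)/def2-SVP, -27.3 kcal/mol is computed as the reaction energy of the cyclobutyl member, -28.8 kcal/mol as that of the difluoromethyl member: the difluoromethyl member is lower in reaction energy by 1.5 kcal/mol. Subtracting the cyclobutyl member's reaction energy from the difluoromethyl member's gives the energy of a formal exchange: the difluoromethyl member's reaction forwards, the cyclobutyl member's backwards. The cyclobutyl member's reaction energy shifts by -0.5 kcal/mol between B3LYP/def2-SVP and B3LYP-D3(BJ)/def2-SVP; the difluoromethyl member's shifts by -0.3 kcal/mol: the difference goes from -1.7 kcal/mol to -1.5 kcal/mol, a change of 0.2 kcal/mol. For this class the count runs over 151 pairs, which draw on 125 reactions: this change of level shifts a reaction energy by 0.3 kcal/mol and the difference within a pair by 0.2 kcal/mol, median sizes; in eight pairs out of ten the difference changes by at most 0.7 kcal/mol; of 97 pairs with a lower member at B3LYP/def2-SVP, that member is still the lower at B3LYP-D3(BJ)/def2-SVP in 89, the other one in none, and the call is too close in 8; this pair is part of that count. If a further pair from the class is to be judged, carry the difference at B3LYP/def2-SVP over unchanged; eight times out of ten the difference at B3LYP-D3(BJ)/def2-SVP lies within 0.7 kcal/mol of that; the lower member stays the lower in 89 of 97 pairs that can be ranked; one reaction energy alone shifts by 0.3 kcal/mol in the median, more than the 0.2 kcal/mol of a difference but short of double; whether either level is right in itself, these counts do not say. The rule, applied to this pair, misses by 0.2 kcal/mol, within the 0.7 kcal/mol allowed; at B3LYP/def2-SVP as at B3LYP-D3(BJ)/def2-SVP, the lower reaction energy belongs to the difluoromethyl member.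

How often such an estimate holds was counted on some computed cases of the class; for further cases it may hold less often.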